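`C[c:3]1[cH:7][cH:5]c(=O)o[cH:8]1.c1coc([C:2]#[CH:4])n1>>C[C:3]1=[CH:7][C@H:5]2C(=O)O[C@@H:8]1[CH:4]=[C:2]2c1ncco1`

`C[c:3]1[cH:7][cH:5]c(=O)o[cH:8]1.FC(F)(F)[C:2]#[CH:4]>>C[C:3]1=[CH:7][C@@H:5]2C(=O)O[C@H:8]1[CH:4]=[C:2]2C(F)(F)F`

As drawn, from left to right, either reaction is a Diels-Alder reaction of a 2-pyrone with an alkyne.

The single change between the two structures is the group on C2 of the alkyne: the oxazol-2-yl member carries an oxazol-2-yl ring there, and the trifluoromethyl member carries a trifluoromethyl group. This oxazole ring has five members, among them one oxygen and one nitrogen, and it is joined to the alkyne through the ring carbon between those two atoms. The other alkyne carbon, C4, bears a hydrogen in both members. The partner common to both is a pyrone, a six-membered ring of five carbons and one oxygen that holds a lactone carbonyl and a methyl group. In that ring, C5 stands next to the carbonyl carbon, C8 stands next to the ring oxygen, and C3 bears the methyl group. In both members two bonds form, C5-C2 and C8-C4, and no drawn bond breaks. C2-C4 drops to a double bond, C5-C7 and C3-C8 drop to single bonds, and C7-C3 rises to a double bond. The changed group thus stands directly on a reacting atom, C2, which gains a bond to C5. Each product is a bicyclic lactone in which three bridges join C5 and C8: C7 and C3, C2 and C4, and the lactone carbon and oxygen.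

The geometries come from B3LYP-D3(BJ)/def2-SVP for both levels; for either member a barrier is the height above the separated molecules; the kind of energy and the medium stay the same throughout: electronic energy, in the gas phase; gaps of 1.0 kcal/mol or less are left uncalled.

At M06-2X/def2-TZVP, the oxazol-2-yl member has a barrier of 21.2 kcal/mol and the trifluoromethyl member one of 20.1 kcal/mol; the trifluoromethyl member's is the lower by 1.1 kcal/mol.

At ωB97M-V/def2-TZVP the calculation gives 20.6 kcal/mol for the oxazol-2-yl member and 19.7 kcal/mol for the trifluoromethyl member, a gap of 0.9 kcal/mol: too close to call.

From M06-2X/def2-TZVP to ωB97M-V/def2-TZVP the oxazol-2-yl member's barrier moves by -0.6 kcal/mol and the trifluoromethyl member's by -0.4 kcal/mol; taken as the trifluoromethyl member's barrier less the oxazol-2-yl member's, the gap is -1.1 kcal/mol at M06-2X/def2-TZVP and -0.9 kcal/mol at ωB97M-V/def2-TZVP, a move of 0.2 kcal/mol.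

Among 533 counted pairs that 315 reactions of the class form, by size, the median move is 0.5 kcal/mol for a barrier and 0.3 kcal/mol for a gap, and eight gaps of ten move by 0.6 kcal/mol or less; among the 319 pairs with a called gap at M06-2X/def2-TZVP the order is the same at ωB97M-V/def2-TZVP for 273, the other way round for none and too close to call for 46; this pair is among those counted.

Where a further pair of the class comes in, the gap at M06-2X/def2-TZVP carries over to ωB97M-V/def2-TZVP as it is, within 0.6 kcal/mol in eight cases of ten; the barriers themselves move somewhat further: 0.5 kcal/mol in the median against 0.3 kcal/mol, less than twice as far; these numbers leave aside how near either level comes to the truth.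

This pair's own move of the gap, 0.2 kcal/mol, lies within the 0.6 kcal/mol that covers eight cases of ten; the trifluoromethyl member has the lower barrier at M06-2X/def2-TZVP; at ωB97M-V/def2-TZVP the two are too close to call.

How often such an estimate holds was counted on some computed cases of the class; for further cases it may hold less often.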